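On seeing the structures, the forecaster pictured six atoms in a cyclic array: `C/[CH:3]=[CH:7]\[CH2:2][O:8]/[CH:5]=[CH:4]/c1cc(F)cc(F)c1>>C[C@H:3]([CH:7]=[CH2:2])[C@H:4](c1cc(F)cc(F)c1)[CH:5]=[O:8]`.

The drawing can be read directly. In the reactant, O8 joins C2 to C5, and C5 is double-bonded to C4, which carries the difluorophenyl ring. C2 is joined to C7, and C7 is double-bonded to C3, which carries the methyl group. In the product, C5 is an aldehyde carbon, C4 and C3 are bonded to each other, and C7 and C2 make a terminal vinyl group. The six atoms run O8, C2, C7, C3, C4 and C5 around the ring. Across the step, C4-C3 forms and O8-C2 breaks, while C5-O8 rises to a double bond, C2-C7 rises to a double bond, C4-C5 drops to a single bond and C7-C3 drops to a single bond. The step drawn here, read from left to right, is a Claisen-type [3,3]-sigmatropic rearrangement of an allyl vinyl or allyl aryl ether, sulfide or amine.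

How high should the climb be? A boat array should suffer from the eclipsing of its two three-atom halves and from the contact across the ring between C5 and C7. The forecaster reasoned that its barrier should lie above that of a chair for the same substrate. The aryl ring on C4 should delocalize the partial radical or anionic character at that carbon, and that should lower the barrier relative to an unsubstituted ether. The forecaster judged the remote fluorines a small effect. The methyl group on C3 was expected to be a mild donor and a minor burden in the boat. The forecaster concluded that the barrier would end somewhat below a typical chair value plus the boat penalty.

What should the saddle point look like? The forecaster thought that the aryl ring would also loosen the geometry. It reasoned that the forming C4-C3 distance should exceed the breaking O8-C2 distance. Each of the two bonds was expected to be roughly midway through its change, and that would place the transition state centrally along the path.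

How high is the step in the calculation? Energies are given in electronic energy at ωB97M-V/def2-TZVP//B3LYP-D3(BJ)/def2-SVP in the gas phase and a barrier is counted from the minimum at the reactant end of the path, unless something else is named. The path computed for this step runs through the boat saddle point. The surrounding medium is the matter to take up next. At B3LYP-D3(BJ)/def2-SVP, in electronic energy, a conductor-like polarizable continuum model of acetonitrile in place of the gas phase lowers the barrier, counted from the reactant at its lowest located minimum, by 1.3 kcal/mol. At B3LYP-D3(BJ)/def2-SVP, in electronic energy, the SMD (solvation model based on density) continuum model of acetonitrile in place of the gas phase moves the barrier, counted from the reactant at its lowest located minimum, by 0.4 kcal/mol: the two values count as about the same. At B3LYP-D3(BJ)/def2-SVP, in electronic energy, a conductor-like polarizable continuum model of toluene in place of the gas phase moves the barrier, counted from the reactant at its lowest located minimum, by 0.6 kcal/mol: the two values count as about the same.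

Now the methods, side by side. Keeping the structures of the saddle point and of the minima on both sides as B3LYP-D3(BJ)/def2-SVP gave them, the barrier in electronic energy above the minimum at the reactant end of the path in the gas phase is 29.6 kcal/mol at B3LYP-D3(BJ)/def2-SVP, 37.8 kcal/mol at M06-2X/def2-TZVP, 33.5 kcal/mol at PBE0-D3(BJ)/def2-SVP, 32.1 kcal/mol at PBE0-D3(BJ)/def2-TZVP and 36.2 kcal/mol at ωB97M-V/def2-TZVP. The blind forecast of 27.5 kcal/mol for the barrier in electronic energy above the minimum at the reactant end of the path at ωB97M-V/def2-TZVP//B3LYP-D3(BJ)/def2-SVP in the gas phase proved 8.7 kcal/mol too low.

Where does the path end, measured against its start? It closes on a -12.8 kcal/mol reaction energy between the minima at the two ends of the path, in electronic energy at ωB97M-V/def2-TZVP//B3LYP-D3(BJ)/def2-SVP in the gas phase. And what lies between the two ends? The path runs in one stage.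

The bond that forms comes next. The product end of the path holds a C4-C3 distance of 1.56 Å at the product end of the path. The saddle point has a C4-C3 distance of 2.52 Å at the transition state. The forecast of 2.30 Å for C4-C3 proved 0.22 Å too short.

Then the bond that breaks. The reactant end of the path holds an O8-C2 distance of 1.43 Å at the reactant end of the path. The saddle point has an O8-C2 distance of 2.06 Å at the transition state. The forecast of 1.95 Å for O8-C2 proved 0.11 Å too short, which counts as a hit.

What has happened to the bonding by that point? Bond orders are Wiberg bond orders in the IAO basis and charges are IAO charges, at B3LYP-D3(BJ)/def2-SVP. The two bonds of the drawing show a C4-C3 bond order of 0.22 at the transition state and an O8-C2 bond order of 0.33. The vinyl part of the array holds a C5-O8 bond order of 1.47 and a C4-C5 bond order of 1.42. The allyl part holds a C2-C7 bond order of 1.44 and a C7-C3 bond order of 1.50.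

The atoms of the breaking bond are the next place to look. The reactant end has O8 with a charge of -0.31 e at the reactant end of the path and C2 with a charge of -0.05 e. The saddle point has O8 with a charge of -0.42 e at the transition state and C2 with a charge of -0.14 e. For the carbon that takes the new bond, the pair is C3 with a charge of -0.12 e at the reactant end of the path and C3 with a charge of -0.04 e at the transition state.

How far has each of the two drawn bonds come? C4-C3 has covered 23% of the way to its product bond order. O8-C2 has covered 65% of the way to its product bond order. O8-C2 is further along than C4-C3 at the transition state. Against the forecast that each bond would be roughly midway, C4-C3 falls short of midway and O8-C2 lies past it. On average the two forming and breaking bonds stand at 44% of their change in bond order at the transition state.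

That leaves the place of the saddle point along the path. The blind forecast that the transition state would be central holds: the saddle point is central.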